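`CC[C@@H:7](C)[c:9]1[n:4][o:6][c:2](=O)[o:8]1>>CC[C@@H:7](C)[N:4]=[C:9]=[O:8].O=[C:2]=[O:6]`

`COC[C@@H:7](C)[c:9]1[n:4][o:6][c:2](=O)[o:8]1>>COC[C@@H:7](C)[N:4]=[C:9]=[O:8].O=[C:2]=[O:6]`

Read from left to right, both reactions drawn here are of one class: each is a loss of carbon dioxide from a dioxazolone to an isocyanate (the Lossen type).

Both reactions start from the same five-membered ring, which runs C9, N4, O6, C2, O8 and closes back on C9, with a carbonyl oxygen on C2 outside the ring. C9 carries the side chain through C7, a stereocentre that holds one hydrogen and one methyl group. The bond changes are the same for the ethyl member and the methoxymethyl member. The C7-C9 bond breaks and a new C7-N4 bond forms. The ring opens at two further places: N4-O6 breaks and C2-O8 breaks. C9-O8 rises to a double bond, and so does O6-C2.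

The one group that differs is the remaining group on C7: an ethyl group in the ethyl member, and in the methoxymethyl member a methylene joined through an oxygen to a methyl. This group sits directly on C7, an atom that loses one bond and gains another. None of its own bonds forms or breaks. Each member gives carbon dioxide, built from C2, O6 and the carbonyl oxygen, and an isocyanate, in which C7 carries the chain N4, C9, O8 and keeps its group.

At 1.0 kcal/mol or less a gap counts as too close to call; the geometries come from the gas phase for both media; either member's barrier starts from the reactant at its lowest located minimum; the barriers are told in electronic energy, all of them at B3LYP-D3(BJ)/def2-SVP.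

In the gas phase one finds a barrier of 36.8 kcal/mol for the ethyl member and of 38.2 kcal/mol for the methoxymethyl member; the gap is 1.4 kcal/mol, and the lower barrier is the ethyl member's.

The ethyl member comes to a barrier of 37.7 kcal/mol in a conductor-like polarizable continuum model of acetonitrile, the methoxymethyl member to one of 39.5 kcal/mol; the ethyl member's is the lower by 1.8 kcal/mol.

The change from the gas phase to the conductor-like model of acetonitrile moves the ethyl member's barrier by +0.9 kcal/mol and the methoxymethyl member's by +1.3 kcal/mol: the gap (the methoxymethyl member's barrier less the ethyl member's) goes from +1.4 kcal/mol to +1.8 kcal/mol and so moves by 0.4 kcal/mol.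

Among 269 counted pairs that 190 reactions of the class form, barriers move by 0.7 kcal/mol in the median, gaps by 0.4 kcal/mol, each taken without its sign; in eight of ten pairs the gap moves by 0.9 kcal/mol at most; 63 of the pairs have a gap that is called in the gas phase: in the conductor-like model of acetonitrile the order is kept in 51 of these, turned round in none and too close to call in 12; the count holds this pair too.

As for a further pair of this class, the gap in the gas phase carries over to the conductor-like model of acetonitrile as it is, within 0.9 kcal/mol in eight cases of ten; the barriers themselves move somewhat further: 0.7 kcal/mol in the median against 0.4 kcal/mol, less than twice as far; the 0.9 kcal/mol comes from the spread of the gaps' moves and holds nothing of the error of the continuum model.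

Worked on this pair: a move of 0.4 kcal/mol, within the 0.9 kcal/mol that eight of ten keep; the pair's order holds: the ethyl member has the lower barrier in the gas phase and in the conductor-like model of acetonitrile.

How often such an estimate holds was counted on some computed cases of the class; for further cases it may hold less often.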